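The forecaster saw the structures, the bonds that change, the level and the medium. It saw no number of the calculation. The reaction before it is `C=[C:8](C)[CH:7]1C[NH:2][C:1]1=O>>C=[C:8](C)[NH:2]C[CH:7]=[C:1]=O`.

What do the structures show? The reactant is a ring of four atoms: N2, C1, C7 and a methylene carbon. C1 carries the carbonyl oxygen, and C7 carries the isopropenyl group through C8. The drawing shows what must happen: N2-C8 forms, C7-C8 breaks and N2-C1 breaks, and C7-C1 rises to a double bond in a ketene.

How high should the climb to the saddle point be? The forecaster pictured C8 in a bridging position above the ring with partial bonds to C7 and N2. It expected the amide bond to be stretching at that same moment. It reasoned that the double bond on C8 and the lone pair on N2 should help the shift. The forecaster concluded that neither help would remove the cost of breaking two strong single bonds in one step. The forecaster expected the barrier to reflect that cost.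

What would the changing bonds measure at the saddle point? The forecaster expected C7-C8 to be well stretched. It expected N2-C8 to stay somewhat longer since C8 starts at some distance from N2.

And where on the path should the saddle point lie? The forecaster judged bond-making and bond-breaking to be roughly balanced. A balance of that kind should place the transition state near the middle of the path.

How high is the climb in the calculation? Unless something else is named, an energy here is an electronic energy at B3LYP-D3(BJ)/def2-SVP in the gas phase, and a barrier is counted from the minimum at the reactant end of the path. The calculation gives a 99.1 kcal/mol barrier in electronic energy above the minimum at the reactant end of the path at M06-2X/def2-TZVP//B3LYP-D3(BJ)/def2-SVP in the gas phase. Beside it stands a 99.7 kcal/mol barrier in electronic energy above the minimum at the reactant end of the path at ωB97M-V/def2-TZVP//B3LYP-D3(BJ)/def2-SVP in the gas phase. The third value is a 99.2 kcal/mol barrier in electronic energy above the minimum at the reactant end of the path at B3LYP-D3(BJ)/def2-SVP in the gas phase. The blind forecast of 52.0 kcal/mol for the barrier in electronic energy above the minimum at the reactant end of the path at B3LYP-D3(BJ)/def2-SVP in the gas phase lies 47.2 kcal/mol under the calculated value.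

And the overall balance of the step? Next comes a 17.9 kcal/mol reaction energy in electronic energy between the minima at the two ends of the path at B3LYP-D3(BJ)/def2-SVP in the gas phase.

What lengths do the changing bonds take? The optimised structures have C7-C8 at 1.51 Å at the reactant end of the path and C7-C8 at 2.27 Å at the transition state. The forecast of 2.05 Å for C7-C8 is 0.22 Å shorter than the calculated value. The new bond appears with N2-C8 at 1.40 Å at the product end of the path and N2-C8 at 1.97 Å at the transition state. The forecast of 2.15 Å for N2-C8 is 0.18 Å longer than the calculated value. The amide bond in the ring has N2-C1 at 1.37 Å at the reactant end of the path and N2-C1 at 1.56 Å at the transition state.

What motion crosses the saddle point? The structure there carries a single imaginary frequency of 660i cm-1, and the path has a single stage. N2-C8 makes up 71% of the stretching of the three forming and breaking bonds in the imaginary mode; C7-C8 makes up 24% of the stretching of the three forming and breaking bonds in the imaginary mode; N2-C1 makes up 5% of the stretching of the three forming and breaking bonds in the imaginary mode.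

What do the electrons say at that point? Bond orders are Wiberg bond orders in the IAO basis and charges are IAO charges. The saddle point has N2-C8 with a bond order of 0.41 at the transition state, C7-C8 with a bond order of 0.34 and N2-C1 with a bond order of 0.78. Alongside them stands C7-C1 with a bond order of 1.18.

Which charges belong to the carbon on the move and the carbon it leaves? For the moving atom, the structures have a charge of 0.02 e on C8 at the reactant end of the path and a charge of 0.15 e on C8 at the transition state. For the atom it leaves, they have a charge of -0.16 e on C7 at the reactant end of the path and a charge of -0.32 e on C7 at the transition state.

Where, then, does the saddle point stand on the path? For the forming bond, N2-C8 has covered 36% of the way to its product bond order. For the bond that C8 leaves, C7-C8 has covered 67% of the way to its product bond order, and at the transition state, C7-C8 is further along than N2-C8. For the amide bond, N2-C1 has covered 35% of the way to its product bond order at the transition state, and at the transition state, N2-C1 is less advanced than C7-C8. Over the whole path, along the path C7-C8 changes before N2-C1. On average the three forming and breaking bonds stand at 46% of their change in bond order at the transition state. The blind forecast that the transition state would be central holds: the transition state is central.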